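Start with what the forecaster could see, and what not. It had the drawn structures, the list of bonds that change, and the method; it had no number from the calculation. You can put yourself in the same seat. Partner A is `N#CC[C:2](=[O:8])[CH:3]=[C:9]=[O:4]`, which bears C2, C3, O4, O8 and C9, and partner B is `[CH2:10]=[O:1]`, which bears O1 and C10. The whole step reads `N#CC[C:2](=[O:8])[CH:3]=[C:9]=[O:4].[CH2:10]=[O:1]>>N#CC[C:2]1=[CH:3][C:9](=[O:4])[O:1][CH2:10][O:8]1`. In the drawing, partner A carries a cyanomethyl group on C2, a carbonyl oxygen O8 on the same carbon, then C3, then the ketene carbon C9 with its oxygen O4. O8-C10 forms and C9-O1 forms, so a ring closes; count it in the product `N#CCC1=CC(=O)OCO1` and you find six members, with two oxygens in the ring.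

How did the reasoning go from there? The forecaster reasoned that C9 should be a strongly electrophilic centre. It thought that a lone pair on O1 would make contact with C9 ahead of everything else, and that this approach should cost little distortion. The forecaster pictured O8 closing on C10 only afterwards, so it expected an uneven pair of new bonds, one tight and one long. The cyanomethyl group was thought to be remote from the action, and the forecaster expected from it only a slight help. On the energy, the forecaster argued that the electronic part of the barrier should be small, and that bringing two molecules into one would supply the rest through entropy. Averaging over a tight bond and a long one, the forecaster concluded that the transition state should be central.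

Now to the optimised saddle point, geometry before anything else. What does the vibration along the path look like? You find a single imaginary frequency of 162i cm-1, and of the stretching of the two forming bonds in the imaginary mode, C9-O1 makes up 69%. Take the bond from the acyl oxygen to the methylene carbon. The saddle point has O8-C10 at 2.20 Å at the transition state, against O8-C10 at 1.42 Å at the product end of the path. The blind forecast of 2.20 Å for O8-C10 at the transition state is exactly the calculated value and counts as a hit. Turn then to the bond at the ketene carbon. Here the structure shows C9-O1 at 2.12 Å, and the ring ends with C9-O1 at 1.39 Å at the product end of the path. For this distance, the blind forecast of 1.85 Å for C9-O1 at the transition state is 0.27 Å shorter than the calculated value.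

How far have the electrons moved at that geometry? One convention is needed: bond orders are Wiberg bond orders in the IAO basis and charges are IAO charges, at B3LYP-D3(BJ)/def2-SVP. With that in hand, the bond order of O8-C10 at the transition state, 0.16, and that of C9-O1, 0.19, are about the same. The skeleton of partner A can be read in the same way, with a C2-C3 bond order of 1.21 at the transition state, an O8-C2 bond order of 1.65 and a C3-C9 bond order of 1.45. Across the pair of new bonds, the two forming bonds have made 17% of their change in bond order on average, and the analysis adds a synchronicity of 0.91 at the transition state. Does charge pass between the molecules? You can read that partner A has taken up 0.03 e of charge at the transition state. Where on the path, then, does the saddle point stand? The blind forecast that the transition state would be central does not hold: the saddle point is early.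

Energies come last, and you need to know how they are counted: what follows is free energy (harmonic, 1 atm) at ωB97M-V/def2-TZVP on geometries from B3LYP-D3(BJ)/def2-SVP in the gas phase wherever nothing else is named, with each barrier counted from the separated molecules. Ask what each molecule pays to reach its shape at the saddle point. In the splitting of the electronic energy, the electronic distortion energy of partner A at B3LYP-D3(BJ)/def2-SVP in the gas phase, 10.4 kcal/mol, is larger than that of partner B, 1.1 kcal/mol. The two bent molecules then meet with an electronic interaction energy of -13.7 kcal/mol between the two distorted partners at the transition state at B3LYP-D3(BJ)/def2-SVP in the gas phase. The bookkeeping closes, for the 10.4 kcal/mol of electronic energy to distort partner A, the 1.1 kcal/mol of electronic energy to distort partner B and the electronic interaction energy of -13.7 kcal/mol between them add up to the barrier of -2.2 kcal/mol in electronic energy above the separated molecules at B3LYP-D3(BJ)/def2-SVP in the gas phase. Where does the ring end up? The completed cycloaddition has a reaction energy in free energy (harmonic, 1 atm) between the separate, relaxed molecules of the two sides at ωB97M-V/def2-TZVP//B3LYP-D3(BJ)/def2-SVP in the gas phase that comes to -13.6 kcal/mol. And how high is the climb in the quantity that was asked for? The calculation gives a barrier of 16.9 kcal/mol in free energy (harmonic, 1 atm) above the separated molecules at ωB97M-V/def2-TZVP//B3LYP-D3(BJ)/def2-SVP in the gas phase. Against that number, the blind forecast of 18.0 kcal/mol for the barrier in free energy (harmonic, 1 atm) above the separated molecules at ωB97M-V/def2-TZVP//B3LYP-D3(BJ)/def2-SVP in the gas phase lies 1.1 kcal/mol over the calculated value and counts as a hit.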